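Someone reading this step cold has the two structures, the list of bonds that change, the level and the medium to go on, and sees no energy, no distance and no bond order from the calculation. The drawing, with labels on the reacting atoms, is `c1ccc(O/[CH:7]=[CH:2]\[CH2:9][O:3][C:5]#[N:4])cc1>>c1ccc(O[C@@H:7]([N:4]=[C:5]=[O:3])[CH:2]=[CH2:9])cc1`. As drawn, from left to right, this step is a [3,3]-sigmatropic rearrangement of an allylic cyanate or thiocyanate to an isocyanate or isothiocyanate.

Start on the left side. The phenyl ring carries an oxygen, and that oxygen is bound to C7. C7 is double-bonded to C2, C2 is joined to the methylene carbon C9, and C9 holds O3. O3 is bound to C5, and C5 is triple-bonded to N4, which completes the cyanate group. On the right side C7 keeps its phenoxy group and now also holds N4, and the chain ends in a double bond between C2 and C9. The atoms of the cyanate unit stay linked in the same order on both sides, N4 to C5 to O3, and they now make up the isocyanate group. The phenyl ring is the same on both sides, and none of its bonds is among the changes. A synthetic chemist reads this as a swap of ends: the three-carbon chain lets go of the oxygen at one end and picks up the nitrogen at the other. Reading across, N4-C7 forms and O3-C9 breaks. C9-C2 rises to a double bond, C2-C7 drops to a single bond, C5-O3 rises to a double bond, and N4-C5 drops from a triple to a double bond. The atoms N4, C5, O3, C9, C2 and C7 are the six that make the ring at the transition state.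

The forecaster reasoned that O3-C9 would break while N4-C7 would form, in one movement around that ring. The forecaster expected the change to the isocyanate to run strongly downhill, because the isocyanate should have a much more stable arrangement of its heteroatom pi bonds. It reasoned that the phenoxy group on C7 would push electron density onto that carbon and help the incoming nitrogen. The forecaster thought that this help should lower the barrier slightly. From the drive and the cyclic shift together it guessed a figure for the barrier. The forecaster expected a fairly even transition state, with both bonds stretched to a similar degree. It reasoned that N4-C7 would be somewhat longer than O3-C9, because nitrogen-carbon bonding should begin at longer range. The forecaster judged that the transition state would be central, neither clearly early nor late.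

How high is the climb, how long are the two bonds at the top, and does the top lie near the start, the middle or the end?

Energy comes up now. Energies are given in electronic energy at M06-2X/def2-TZVP//B3LYP-D3(BJ)/def2-SVP in the gas phase, unless something else is named, and a barrier is counted from the reactant at its lowest located minimum. Between the two sides the calculation lands on a -23.7 kcal/mol reaction energy in electronic energy between the separate, relaxed molecules of the two sides at M06-2X/def2-TZVP//B3LYP-D3(BJ)/def2-SVP in the gas phase. The climb itself comes to a 16.4 kcal/mol barrier in electronic energy above the reactant at its lowest located minimum at M06-2X/def2-TZVP//B3LYP-D3(BJ)/def2-SVP in the gas phase. The blind forecast of 20.0 kcal/mol for the barrier in electronic energy above the reactant at its lowest located minimum at M06-2X/def2-TZVP//B3LYP-D3(BJ)/def2-SVP in the gas phase came out 3.6 kcal/mol too high.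

Next is the geometry of the saddle point, which carries a single imaginary frequency of 226i cm-1. For the forming bond the path has N4-C7 at 1.45 Å at the product end of the path, against N4-C7 at 2.66 Å at the transition state. The forecast of 2.15 Å for N4-C7 came out 0.51 Å too short. For the breaking bond it has O3-C9 at 1.49 Å at the reactant end of the path, against O3-C9 at 2.07 Å at the transition state. The forecast of 1.95 Å for O3-C9 came out 0.12 Å too short, which counts as a hit.

Lengths say where the atoms are, and a chemist also wants to know how much bonding is there. Bond orders are Wiberg bond orders in the IAO basis and charges are IAO charges, at B3LYP-D3(BJ)/def2-SVP. The two bonds in play carry a bond order of 0.10 for N4-C7 at the transition state and a bond order of 0.32 for O3-C9. Inside the cyanate unit the saddle point shows a bond order of 2.42 for N4-C5 and a bond order of 1.50 for C5-O3. Along the carbon chain it shows a bond order of 1.44 for C9-C2 and a bond order of 1.44 for C2-C7. The oxygen of the unit starts as O3 with a charge of -0.30 e at the reactant end of the path and moves to O3 with a charge of -0.40 e at the transition state. The nitrogen starts as N4 with a charge of -0.34 e at the reactant end of the path and moves to N4 with a charge of -0.46 e at the transition state.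

How far along is each bond? N4-C7 stands at 10% of its change in bond order. O3-C9 stands at 62% of its change in bond order. The two forming and breaking bonds have made 36% of their change in bond order on average. Of the stretching of the two forming and breaking bonds in the imaginary mode, O3-C9 makes up 66%. O3-C9 is further along than N4-C7 at the transition state. The transition state is less even than the forecaster expected. As for the sequence, along the path O3-C9 changes before N4-C7. The path runs in one stage. The blind forecast that the transition state would be central does not hold: this is an early transition state.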